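Look first at what hangs on the reacting atoms in `C/[CH:1]=[CH:3]/[CH2:8][O:5]/[CH:4]=[CH:7]\C1CCC1`. A methyl group sits on C1, at one end of the double bond between C1 and C3, and C3 is joined to the methylene carbon C8. C8 is bonded to the ether oxygen O5, and O5 carries C4, one end of a second double bond. The other end of that double bond, C7, bears a cyclobutyl group. The two carbons that have to meet, C1 and C7, each carry a substituent, while C3 and C4 carry hydrogen.

Across `C/[CH:1]=[CH:3]/[CH2:8][O:5]/[CH:4]=[CH:7]\C1CCC1>>C[C@H:1]([CH:3]=[CH2:8])[C@@H:7](C1CCC1)[CH:4]=[O:5]`, C7-C1 forms and O5-C8 breaks. C4-O5 rises to a double bond, C8-C3 rises to a double bond, C7-C4 drops to a single bond and C3-C1 drops to a single bond. The same bonds change on both paths, and on both the reacting atoms form a ring of six atoms at the transition state. What tells the paths apart is the shape of that ring, chair on one and boat on the other. The chair path ends at `[CH2:8]=[CH:3][C@@H:1](C)[C@H:7]([CH:4]=[O:5])C1CCC1` and the boat path at `[CH2:8]=[CH:3][C@@H:1](C)[C@@H:7]([CH:4]=[O:5])C1CCC1`, two diastereomers that differ in the configuration drawn at C7.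

A blind forecaster would start from the shape of that ring. The forecaster reasoned that the chair would stagger the six atoms and avoid eclipsing along the two bonds in play. The forecaster argued that the boat would eclipse the carbons flanking the new bond and, mistakenly, that it would push the methyl and cyclobutyl groups into each other's way; in a boat from this E,Z ether, each of those groups eclipses a hydrogen instead. The forecaster thought that a substrate with no tethering ring should normally favour the chair, and, from that supposed clash, that the cyclobutyl group should add to the penalty for the boat. The forecaster expected that the chair transition state would lie below the boat, by a gap typical of an open-chain substrate substituted at both ends.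

What follows is electronic energy at ωB97M-V/def2-TZVP on geometries from B3LYP-D3(BJ)/def2-SVP in the gas phase wherever nothing else is named, with each barrier counted from the reactant at its lowest located minimum. Now the order of the two barriers. The blind forecast that the chair path would have the lower barrier holds: the barrier in electronic energy above the reactant at its lowest located minimum at ωB97M-V/def2-TZVP//B3LYP-D3(BJ)/def2-SVP in the gas phase on the chair path, 32.2 kcal/mol, is lower than that on the boat path, 35.8 kcal/mol. The blind forecast of 4.0 kcal/mol for the gap by which the chair path would lie below the other, both barriers taken in electronic energy above the reactant at its lowest located minimum at ωB97M-V/def2-TZVP//B3LYP-D3(BJ)/def2-SVP in the gas phase, came out 0.4 kcal/mol too large, which counts as a hit.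

Next, each path in turn. By bond order is meant the Wiberg bond order in the IAO basis, by charge the IAO charge, at B3LYP-D3(BJ)/def2-SVP. On the chair path the saddle point has C7-C1 at 2.44 Å and O5-C8 at 2.00 Å at the chair transition state, and at the chair transition state, O5-C8 is further along than C7-C1. On the boat path the saddle point has C7-C1 at 2.51 Å and O5-C8 at 2.06 Å at the boat transition state, and O5-C8 is further along than C7-C1 at the boat transition state. The transition state is central in both paths. Turning to the four atoms at the ends of the two bonds, the two paths are about the same in the charge on C7, the charge on O5, the charge on C8 and the charge on C1, all at the transition state. For the products, the reaction energy in electronic energy between the separate, relaxed molecules of the two sides at ωB97M-V/def2-TZVP//B3LYP-D3(BJ)/def2-SVP in the gas phase on the boat path, -16.1 kcal/mol, and that on the chair path, -15.9 kcal/mol, are about the same.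

Side by side, the barrier in electronic energy above the reactant at its lowest located minimum at ωB97M-V/def2-TZVP//B3LYP-D3(BJ)/def2-SVP in the gas phase of the chair path lies 3.6 kcal/mol below that of the boat path, and the chair path is favoured over the boat path, of the paths computed. A second set of energies comes from the method behind the geometries, and there the barrier in electronic energy above the reactant at its lowest located minimum at B3LYP-D3(BJ)/def2-SVP in the gas phase on the chair path, 26.1 kcal/mol, is lower than that on the boat path, 29.1 kcal/mol.

What separates the two saddle points in geometry? O5-C8 at the chair transition state, 2.00 Å, is shorter than that bond at the boat transition state, 2.06 Å. C7-C1 at the boat transition state, 2.51 Å, is longer than that bond at the chair transition state, 2.44 Å. Does the C7-C1 distance at the transition state go along with the barrier here?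

In this pair the lower barrier in electronic energy above the reactant at its lowest located minimum at ωB97M-V/def2-TZVP//B3LYP-D3(BJ)/def2-SVP in the gas phase goes with the shorter C7-C1 distance at the transition state.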